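In `CC(=O)[C:1]#[N+:9][O-:7]` an acetyl group sits on C1: the carbonyl carbon of that group is bonded directly to C1, and C1 is linked through a triple bond to N9, which bears a formal positive charge and is singly bonded to O7, which bears a formal negative charge. In `CC(C)[C:8]#[CH:5]` a triple bond joins C5 and C8; C5 is the terminal carbon and bears one hydrogen, and C8 bears an isopropyl group through its branching carbon. The step as drawn is `CC(=O)[C:1]#[N+:9][O-:7].CC(C)[C:8]#[CH:5]>>CC(=O)[c:1]1[n:9][o:7][c:8](C(C)C)[cH:5]1`. The step drawn here, read from left to right, is a 1,3-dipolar cycloaddition of a nitrile oxide to an alkyne. Three atoms of the nitrile oxide, C1, N9 and O7, and two of the alkyne, C5 and C8, take part in the bond changes. The acetyl group and the isopropyl group are each attached to a reacting carbon, and their own bonds stay as drawn. Two new bonds form. C1-C5 joins the acetyl-bearing end of the nitrile oxide to the terminal carbon of the alkyne, the one with the hydrogen. O7-C8 joins the oxygen end of the nitrile oxide to the alkyne carbon that bears the isopropyl group. At the saddle point the reacting atoms form a ring of five atoms. In a Kekulé drawing of the product, C1-N9 drops from a triple to a double bond, and C5-C8 drops from a triple to a double bond. The formal charges on N9 and O7 are absent from the product as drawn. New in the product is an isoxazole ring of five atoms: the acetyl group stands on C1, next to N9, the isopropyl group stands on C8, next to O7, and C5, between C1 and C8, keeps its hydrogen. Both barriers count from the separated molecules, at B3LYP-D3(BJ)/def2-SVP, with geometries and harmonic frequencies of that level, as ideal gases at 298.15 K and 1 atm each; in this class two molecules meet at the saddle point. The Gibbs free energy of activation is the electronic barrier plus the changes in zero-point energy and thermal enthalpy, plus the entropy term, which is minus the temperature times the change in entropy. The barrier goes from 4.1 kcal/mol in electronic energy to 16.7 kcal/mol in free energy: by +12.6 kcal/mol. By itself the entropy term is +12.4 kcal/mol: two molecules that moved freely are one unit at the saddle point, and that motion is now vibration. Over 118 counted reactions of the class: a median of +13.4 kcal/mol, +11.8 kcal/mol to +15.2 kcal/mol for four in five; here it lies inside that range. For a further reaction of the class: its electronic barrier plus 13.4 kcal/mol, margin 1.8 kcal/mol: enough in at least four of five counted reactions. Here: 4.1 kcal/mol plus 13.4 kcal/mol makes 17.5 kcal/mol, against 16.7 kcal/mol computed: 0.8 kcal/mol apart, inside the margin.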